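`[N-:8]=[N+:1]=[O:5].COB(OC)[C:3]#[CH:6]>>COB(OC)[c:3]1[o:5][n:1][n:8][cH:6]1`

`[N-:8]=[N+:1]=[O:5].COc1ccc([C:3]#[CH:6])cc1>>COc1ccc(-[c:3]2[o:5][n:1][n:8][cH:6]2)cc1`

Taken from left to right as drawn, each of the two reactions is a 1,3-dipolar cycloaddition of nitrous oxide to an alkyne.

The dimethoxyboryl member has a dimethoxyboryl group on C3, and the 4-methoxyphenyl member has a 4-methoxyphenyl group on that same carbon; that is the single change between the two drawings. On the left-hand side of each reaction stand two separate molecules. One is nitrous oxide, a chain of three atoms with N8 at one end, N1 in the middle and O5 at the other end, a formal negative charge on N8 and a formal positive charge on N1. The other is the alkyne, with a triple bond between C3 and C6 and a hydrogen on C6. On the right-hand side stands one neutral molecule with a five-membered ring, running C3, O5, N1, N8, C6 and back to C3. The right-hand side has two bonds that the left-hand side lacks: O5-C3 and N8-C6 form. O5-N1 drops to a single bond, and the triple bond C3-C6 becomes a ring double bond as drawn. No two atoms bonded on the left are separated on the right. The changed group sits directly on C3 on each side: on the left on one end of the triple bond, on the right on a ring carbon, with O5 as one neighbour and C6 as the other.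

The structures of reactants and products were optimised once, in the gas phase, and both media use them; the reaction energies compared are electronic ones, from the single level B3LYP-D3(BJ)/def2-SVP; a difference of 1.0 kcal/mol or less is too close to call; above that, the lower reaction energy is the more negative or less positive one; right-hand side less left-hand side, taken between the separate, relaxed molecules of the two sides: that is either member's reaction energy. The reaction energies in the gas phase are -42.4 kcal/mol (the dimethoxyboryl member) and -46.8 kcal/mol (the 4-methoxyphenyl member): the 4-methoxyphenyl member is lower in reaction energy by 4.4 kcal/mol. The dimethoxyboryl member's reaction energy in a conductor-like polarizable continuum model of acetonitrile amounts to -41.6 kcal/mol, the 4-methoxyphenyl member's to -47.3 kcal/mol; the 4-methoxyphenyl member's reaction energy is the lower of the two, by 5.7 kcal/mol. The 4-methoxyphenyl member's reaction energy less the dimethoxyboryl member's equals the energy of an exchange on paper, in which the 4-methoxyphenyl member's reaction runs forwards and the dimethoxyboryl member's backwards. The dimethoxyboryl member's reaction energy shifts by +0.8 kcal/mol between the gas phase and the conductor-like model of acetonitrile; the 4-methoxyphenyl member's shifts by -0.5 kcal/mol; with its sign, the difference is -4.4 kcal/mol before and -5.7 kcal/mol after the change, 1.3 kcal/mol apart. From 31 reactions of this class 30 pairs were formed and counted: by size, reaction energies shift by 0.5 kcal/mol in the median and differences change by 0.4 kcal/mol; eight in ten differences change by no more than 0.7 kcal/mol; ranking is possible in the gas phase for 13 pairs: in the conductor-like model of acetonitrile the ranking comes out the same in 6, opposite in none, too close to call in 7; this pair was itself counted for the class. For a pair of the class that was not counted, take the difference in the conductor-like model of acetonitrile to be its value in the gas phase: within 0.7 kcal/mol of that value eight times out of ten; of the 13 ranked pairs the ranking survives in 6; a difference changes by 0.4 kcal/mol in the median, a reaction energy on its own shifts by 0.5 kcal/mol: more, though not twice as much; the accuracy of the continuum model is not what these counts test. Carried over unchanged, this pair's difference would be off by 1.3 kcal/mol, outside the 0.7 kcal/mol allowed; and the 4-methoxyphenyl member keeps the lower reaction energy from the gas phase to the conductor-like model of acetonitrile.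

How often such an estimate holds was counted on some computed cases of the class; for further cases it may hold less often.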